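At the reactant end of the path stand two molecules with no bond between them, the diazo compound `CC(=O)[C:3](C)=[N+:8]=[N-:7]` and the thiocarbonyl compound `COC[CH:4]=[S:6]`. The step as drawn is `CC(=O)[C:3](C)=[N+:8]=[N-:7].COC[CH:4]=[S:6]>>COC[C@H:4]1[N:7]=[N:8][C@:3](C)(C(C)=O)[S:6]1`. As drawn, from left to right, this step is a 1,3-dipolar cycloaddition of a diazo compound to a thiocarbonyl group.

In the diazo compound, C3 bears a methyl group and an acetyl group and is doubly bonded to N8, which is doubly bonded in turn to the terminal N7. N8 carries the formal positive charge and N7 the formal negative charge. In the thiocarbonyl compound, C4 bears one hydrogen and a methoxymethyl group and is doubly bonded to S6. Two bonds form, C3-S6 and N7-C4. C3-N8 and S6-C4 each drop to a single bond. N8-N7 is drawn double on both sides. The drawn product carries neither formal charge.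

The drawn product holds a five-membered ring of C4, N7, N8, C3 and S6, with S6 joining the two carbons and the two nitrogens joined to each other. Each partner gives atoms to the ring: C3, N8 and N7 from the diazo compound, C4 and S6 from the thiocarbonyl compound. C3 then carries S6, N8, the methyl group and the acetyl group; C4 carries S6, N7, the hydrogen and the methoxymethyl group. Each of these two ring carbons is a stereocentre in the drawn product.

Unless something else is named, an energy here is an electronic energy at B3LYP-D3(BJ)/def2-SVP in the gas phase and a barrier is counted from the complex of the two partners. Charges are IAO charges and bond orders are Wiberg bond orders in the IAO basis.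

Attention goes to the atom pairs C3 and S6, and N7 and C4: at 2% of the stretch of the path in which the bonds change, the electronic energy at B3LYP-D3(BJ)/def2-SVP in the gas phase is 2.5 kcal/mol above the complex of the two partners, with C3-S6 at 2.89 Å (bond order 0.06), N7-C4 at 2.76 Å (0.06). Where does the transition state lie? The transition state lies at 51% of the stretch of the path in which the bonds change. The path has a single stage. How high does the transition state stand? The calculation gives a barrier of 8.4 kcal/mol at B3LYP-D3(BJ)/def2-SVP in the gas phase, in electronic energy, above the complex of the two partners. Beside it stands a barrier of 9.2 kcal/mol at ωB97M-V/def2-TZVP//B3LYP-D3(BJ)/def2-SVP in the gas phase, in electronic energy, above the complex of the two partners. How far have the two forming bonds come at that point? The two forming bonds have made 36% of their change in bond order at the transition state, on average: by that measure (under 40% early, over 60% late) it is early; where it lies on the way, in per cent of the stretch, is another measure.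

Past the transition state, attention returns to C3-S6 and N7-C4: at 75% of the stretch of the path in which the bonds change, the electronic energy at B3LYP-D3(BJ)/def2-SVP in the gas phase is 1.4 kcal/mol above the complex of the two partners, with C3-S6 at 2.24 Å (bond order 0.62), N7-C4 at 1.78 Å (0.73). The point at 75% of that stretch is not the path's end: its energy stands 18.8 kcal/mol above the minimum at the product end of the path. The step carries a -17.4 kcal/mol reaction energy at B3LYP-D3(BJ)/def2-SVP in the gas phase, in electronic energy, between the minima at the two ends of the path. On the same geometries the more reliable ωB97M-V/def2-TZVP gives this step a reaction energy of -26.0 kcal/mol.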